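Start with what sits on the reacting atoms. In `CC(C)/[CH:8]=[S+:4]/[O-:6]`, C8 carries an isopropyl group and one hydrogen and is double-bonded to S4; S4 bears the positive charge and holds O6, which bears the negative charge. In `[CH2:5]=[C:1](C)C(C)=O`, C5 is a methylene end with two hydrogens, and C1 carries a methyl group and an acetyl group, so the atom next to C1 is a ketone carbon. The step as drawn is `CC(C)/[CH:8]=[S+:4]/[O-:6].CC(=O)[C:1](C)=[CH2:5]>>CC(=O)[C@@:1]1(C)[C@@H:8](C(C)C)[S:4][O:6][CH2:5]1`. The step drawn here, read from left to right, is a 1,3-dipolar cycloaddition of a sulfine (a thiocarbonyl oxide) to an alkene.

Read the two ends against each other. C8 ends up bonded to C1, and O6 ends up bonded to C5: these are the two bonds that form, C8-C1 and O6-C5. C8-S4 drops to a single bond. C1-C5 drops to a single bond. The product `CC(=O)[C@:1]1(C)[CH2:5][O:6][S:4][C@@H:8]1C(C)C` holds a five-membered ring of C1, C8, S4, O6 and C5. In that ring the isopropyl group sits on C8, right beside C1 with its methyl and acetyl groups, and S4 lies between C8 and O6. In the calculation the transition state is endo, with the acetyl carbonyl group s-trans to the C1-C5 double bond and the reacting atoms in a ring of five.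

For the path itself, a word on terms: what follows is electronic energy at B3LYP-D3(BJ)/def2-SVP in the gas phase wherever nothing else is named, with each barrier counted from the complex of the two partners. By bond order is meant the Wiberg bond order in the IAO basis.

Two bonds are worth following, C8-C1 and O6-C5. 26% into the stretch of the path in which the bonds change, the electronic energy at B3LYP-D3(BJ)/def2-SVP in the gas phase stands at 9.5 kcal/mol above the complex of the two partners; C8-C1 is 2.62 Å long (bond order 0.10), O6-C5 is 2.23 Å long (0.18).

Where does the transition state lie? The transition state lies at 49% of the stretch of the path in which the bonds change, and judged by how far the bond changes have come, the transition state is early.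

How high is that point? The calculation gives a barrier in electronic energy above the complex of the two partners at B3LYP-D3(BJ)/def2-SVP in the gas phase that comes to 14.1 kcal/mol. Beside it stands a barrier in electronic energy above the complex of the two partners at ωB97M-V/def2-TZVP//B3LYP-D3(BJ)/def2-SVP in the gas phase that comes to 22.7 kcal/mol.

How many stages does the path have? The path has a single stage.

Do the two new bonds change together or one after the other? C8-C1 reaches half of its change at 63% of the stretch of the path in which the bonds change, and O6-C5 reaches half of its change at 51% of that stretch.

Now the two new bonds again, C8-C1 and O6-C5, on the way down. 75% into the stretch of the path in which the bonds change, the electronic energy at B3LYP-D3(BJ)/def2-SVP in the gas phase stands at 2.0 kcal/mol above the complex of the two partners; C8-C1 is 2.13 Å long (bond order 0.62), O6-C5 is 1.59 Å long (0.84). The point at 75% of that stretch is not the path's end: its energy stands 26.9 kcal/mol above the minimum at the product end of the path. For the step, the calculation has a reaction energy of -24.9 kcal/mol in electronic energy between the minima at the two ends of the path at B3LYP-D3(BJ)/def2-SVP in the gas phase. The def2-SVP basis is too small for the bonds of oxidised sulfur. B3LYP-D3(BJ)/def2-SVP puts this step's reaction energy too low: on the same geometries ωB97M-V/def2-TZVP gives -20.9 kcal/mol.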